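Start with what sits at the reacting atoms in `C1[CH:2]=[CH:9][CH:5]=[CH:4]1.C[C:1](C)=[S:3]>>C[C:1]1(C)[C@H:2]2C[C@H:4]([CH:5]=[CH:9]2)[S:3]1`. The diene is cyclopentadiene: its termini, C2 and C4, each carry one hydrogen and are both attached to the ring methylene. C2-C9 and C5-C4 are its double bonds, linked through the single bond C9-C5. The partner is thioacetone, where C1 carries two methyl groups and is double-bonded to S3, and S3 carries nothing else.

As drawn, from left to right, this step is a hetero-Diels-Alder reaction of a diene with a thiocarbonyl compound.

Two bonds form: C2-C1 joins the thione carbon to one diene terminus, and C4-S3 joins the sulfur to the other. C1-S3 drops to a single bond, as do C2-C9 and C5-C4, while C9-C5 rises to a double bond. The product has a new six-membered ring containing sulfur, bridged across C2 and C4 by the old methylene. C1 now bears its two methyl groups, C2 and S3.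

Harmonic frequencies, geometries and energies all come from B3LYP-D3(BJ)/def2-SVP; ideal gases, 1 atm each, 298.15 K; both barriers are heights above the separated molecules; throughout this class two molecules meet at the saddle point. The Gibbs free energy of activation is the electronic barrier plus the changes in zero-point energy and thermal enthalpy, plus the entropy term, which is minus the temperature times the change in entropy. The electronic barrier of this step, 4.7 kcal/mol, becomes 19.8 kcal/mol in free energy: the correction amounts to +15.1 kcal/mol. +13.9 kcal/mol is the entropy term by itself: where two molecules moved and turned freely, one unit does so at the saddle point, and the rest has become vibration. 148 of this class's steps give a median correction of +14.7 kcal/mol; their middle four fifths span +13.8 kcal/mol to +15.8 kcal/mol; the step told here lies inside that range. The electronic barrier of a further step, raised by 14.7 kcal/mol, estimates the barrier in free energy; the margin, 1.1 kcal/mol, was enough for at least four in five counted steps. This step's own sum, 19.4 kcal/mol, misses the computed 19.8 kcal/mol by 0.4 kcal/mol: inside the margin.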